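Let us start with what the drawing puts on the reacting atoms: `FC(F)(F)O[C:6](=[CH2:7])[CH2:1][O:4][C:3]#[N:9]>>FC(F)(F)O[C:6]([CH2:7][N:9]=[C:3]=[O:4])=[CH2:1]`. We read the left side first. C6 carries the trifluoromethoxy group through its oxygen, and it has a double bond to the methylene C7. Next to C6 stands the methylene C1, which holds O4. O4 carries C3, and C3 is triple-bonded to N9. On the right side we find N9 on C7, with C3 between N9 and O4.

So N9-C7 forms and O4-C1 breaks. C6-C7 drops to a single bond, and C3-N9 drops from a triple to a double bond. C1-C6 rises to a double bond, and C3-O4 rises to a double bond as well. The step drawn here, read from left to right, is a [3,3]-sigmatropic rearrangement of an allylic cyanate or thiocyanate to an isocyanate or isothiocyanate. At the transition state the reacting atoms form a ring of six atoms.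

Before we take up any number, we retell what a forecaster would make of these structures. The forecaster pictured both bond changes passing through one saddle point, so the path should run in one stage with no intermediate. The forecaster reasoned that the isocyanate would be more stable than the cyanate, so the transition state should be early. The forecaster judged that the cyanate oxygen would be a decent leaving group and that the allyl fragment could carry partial positive charge. The forecaster supposed that the oxygen on C6 should help with that charge through its lone pairs, despite the pull of the trifluoromethyl group, but this is probably mistaken, as C6 is the middle carbon of the allyl fragment and such a charge lies mainly on the end carbons. The nitrogen end was mistaken for the less nucleophilic end, which in a cyanate is the oxygen, so on that premise O4-C1 should change before N9-C7. The forecaster thought that the linear cyanate and the isocyanate would make the climb easy, and it reasoned that the oxygen on C6 should ease the climb further.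

Now we turn to the calculation, where energies are given in electronic energy at B3LYP-D3(BJ)/def2-SVP in the gas phase and a barrier is counted from the minimum at the reactant end of the path, unless something else is named; the bond orders are of Wiberg's kind, in the IAO basis and the charges are IAO charges. We take N9-C7 and O4-C1 along the path: 2% into the stretch of the path in which the bonds change, the electronic energy at B3LYP-D3(BJ)/def2-SVP in the gas phase stands at 8.7 kcal/mol above the minimum at the reactant end of the path; N9-C7 is 2.70 Å long (bond order 0.03), O4-C1 is 1.54 Å long (0.79).

Where does the transition state lie? 34% of the stretch of the path in which the bonds change lies before the transition state. The blind forecast that the transition state would be early holds: the two forming and breaking bonds have made 39% of their change in bond order at the transition state, on average: by that measure (under 40% early, over 60% late) it is early; where it lies on the way, in per cent of the stretch, is another measure.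

How high is that saddle point? The calculation finds a 22.4 kcal/mol barrier in electronic energy above the minimum at the reactant end of the path at ωB97M-V/def2-TZVP//B3LYP-D3(BJ)/def2-SVP in the gas phase. Beside that stands an 18.2 kcal/mol barrier in electronic energy above the minimum at the reactant end of the path at B3LYP-D3(BJ)/def2-SVP in the gas phase. The blind forecast of 22.0 kcal/mol for the barrier in electronic energy above the minimum at the reactant end of the path at B3LYP-D3(BJ)/def2-SVP in the gas phase turned out 3.8 kcal/mol too high.

Do O4-C1 and N9-C7 change together or one after the other? The blind forecast that O4-C1 would change before N9-C7 along the path holds: along the path O4-C1 changes before N9-C7. O4-C1 has made half of its change by 29% of the stretch of the path in which the bonds change, and N9-C7 has made half of its change by 60% of that stretch. The blind forecast that the path would run in one stage holds: the path runs in one stage.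

We come back to N9-C7 and O4-C1 once more: 50% into the stretch of the path in which the bonds change, the electronic energy at B3LYP-D3(BJ)/def2-SVP in the gas phase stands at 15.4 kcal/mol above the minimum at the reactant end of the path; N9-C7 is 2.17 Å long (bond order 0.37), O4-C1 is 2.20 Å long (0.20). At 50% of that stretch the path is not yet at its end: the energy there lies 47.7 kcal/mol above the minimum at the product end of the path. The step has a reaction energy of -32.3 kcal/mol in electronic energy between the minima at the two ends of the path at B3LYP-D3(BJ)/def2-SVP in the gas phase.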